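`[H]/N=[CH:9]/[O:2][C:5](C)=[C:4](C)C`

In which ring of atoms do the bonds change? At the transition state the reacting atoms C9, O2, C5 and C4 form a ring of four atoms, in the reaction `[H]/N=[CH:9]/[O:2][C:5](C)=[C:4](C)C>>[H]/N=[CH:9]/[C:4](C)(C)[C:5](C)=[O:2]`. Sorted by what happens to the bonds, this step stands with steps that start from one molecule, from a public data set, recomputed at one level, in which likewise a carbon-carbon bond forms, a carbon-oxygen bond breaks, a carbon-oxygen single bond becomes a double bond and a carbon-carbon double bond becomes a single bond. The class takes in which changing bonds share an atom and leaves out all else in a structure; in size the members go up to 10 non-hydrogen atoms.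

What is the starting molecule? It is an open chain, with O2 as the link between two carbons that each stand in a double bond. On one side of O2 lies C9, which carries one hydrogen and a double bond to a nitrogen; that nitrogen carries one hydrogen as well. On the other side lies C5, which bears one methyl group and a double bond to C4. C4 bears two methyl groups.

Which bonds change between these atoms? C4-C9 forms and C9-O2 breaks, and C9 thereby exchanges O2 for C4 as its partner. C5-O2 rises to a double bond, and C5-C4 drops to a single bond.

What is new in the product? It is a ketone, with its carbonyl group made of C5 and O2, and a new carbon-carbon bond from C4 to C9. O2 now bears C5 alone. C4 now bears four carbons: its two methyl groups, C5 and C9.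

Both barriers count from the minimum at the reactant end of the path, at B3LYP-D3(BJ)/def2-SVP, with geometries and harmonic frequencies of that level, as an ideal gas at 298.15 K and 1 atm; in this class one molecule passes through the saddle point. A Gibbs free energy of activation adds to the electronic barrier the changes in zero-point energy, thermal enthalpy and, times minus the temperature, entropy. This step's barrier goes from 63.8 kcal/mol in electronic energy to 61.6 kcal/mol in free energy: by -2.2 kcal/mol. Among 79 steps of this class the correction runs from -3.5 kcal/mol to -0.3 kcal/mol in four cases of five, with -1.8 kcal/mol as its median; the step told here lies inside that range. Taking 1.8 kcal/mol off the electronic barrier of each of these steps gave the one in free energy to within 1.7 kcal/mol in at least four cases in five: the margin to keep. 63.8 kcal/mol less 1.8 kcal/mol leaves 62.0 kcal/mol; computed: 61.6 kcal/mol; the gap, 0.4 kcal/mol, lies inside the margin.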